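Take nothing on trust; begin with what the drawing alone shows. At the reactant end of the path stands `C[c:1]1[n:8][cH:2][n:9](O)[c:7]1N`, a five-membered ring made of C1, N8, C2, N9 and C7. C1 carries a methyl group, C7 an amino group, N9 a hydroxyl group, and C2 a hydrogen. The product is `C[C@@:1]1(/[C:7](N)=[N:9]/O)[N:8]=[CH:2]1`. Here C1, N8 and C2 make a three-membered ring, and C7 hangs outside it on C1, still bearing the amino group and still joined to N9 with its hydroxyl group.

What has to happen to the bonds? Comparing the two drawings, C1-C2 forms across the old ring, and N9-C2 breaks. In the product N9-C7 is drawn as a double bond and C7-C1 as a single bond. At the transition state the reacting atoms form a ring of four atoms.

Several things are open, and the drawings settle none of them. Where do the atoms stand, and what has been paid in energy, near the start of the stretch in which the bonds change? Where on that stretch does the transition state lie? Which of the two bonds has come further there? How high is the barrier?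

Before any answer, two conventions have to be known. On energies: what follows is electronic energy at B3LYP-D3(BJ)/def2-SVP in the gas phase wherever nothing else is named, with each barrier counted from the minimum at the reactant end of the path. On bonding: the bond orders are of Wiberg's kind, in the IAO basis and the charges are IAO charges.

Now to the path. The thing to look at near the start is the distance across the ring from C1 to C2, set against the ring bond from N9 to C2: at 3% of the stretch of the path in which the bonds change the electronic energy at B3LYP-D3(BJ)/def2-SVP in the gas phase is 14.6 kcal/mol above the minimum at the reactant end of the path, with C1-C2 at 2.16 Å (bond order 0.04), N9-C2 at 1.46 Å (1.07).

Next, the shape of the whole change has to be known. The computed path answers: along the path the bonds change in one stage.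

Where, then, is the top? In the calculation the transition state comes at 60% of the stretch of the path in which the bonds change. A position on the stretch is one measure; the bonds themselves are another, and judged by how far the bond changes have come, the transition state is central. What do the two bonds look like at this very place? There, at 60% of the stretch of the path in which the bonds change the electronic energy at B3LYP-D3(BJ)/def2-SVP in the gas phase is 87.1 kcal/mol above the minimum at the reactant end of the path, with C1-C2 at 1.87 Å (bond order 0.43), N9-C2 at 2.01 Å (0.40). Which of them has come further? The bond orders say that N9-C2 is further along than C1-C2 at the transition state.

How high is the barrier, stated as such? The climb comes out as an 87.1 kcal/mol barrier in electronic energy above the minimum at the reactant end of the path at B3LYP-D3(BJ)/def2-SVP in the gas phase. Does a second level on the same geometries give another figure? It gives an 85.7 kcal/mol barrier in electronic energy above the minimum at the reactant end of the path at ωB97M-V/def2-TZVP//B3LYP-D3(BJ)/def2-SVP in the gas phase.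

A sceptic also asks where each bond passes its midpoint. For the bond that breaks, N9-C2 is half changed at 45% of the stretch of the path in which the bonds change. For the bond that forms, C1-C2 is half changed at 64% of that stretch.

One look remains, beyond the top, at the closing three-membered ring and at the gap between N9 and C2: at 74% of the stretch of the path in which the bonds change the electronic energy at B3LYP-D3(BJ)/def2-SVP in the gas phase is 79.0 kcal/mol above the minimum at the reactant end of the path, with C1-C2 at 1.68 Å (bond order 0.71), N9-C2 at 2.08 Å (0.25).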